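What can be read off the drawing before any number is asked for? The reactant `N[C:7](=O)[CH2:3][CH2:6][CH2:5][OH:4]` is a chain. At one terminus stands a primary amide, whose carbonyl carbon is C7. Three methylene groups come next, C3, C6 and C5, and C5 bears the hydroxyl group with O4 and H4. The products are `C=C`, `C=O` and `NC=O`.

Which bonds have to change? O4-H4 breaks, C6-C5 breaks, C7-C3 breaks, and C7-H4 forms. C3-C6 rises to a double bond and C5-O4 rises to a double bond. The six atoms C7, C3, C6, C5, O4 and H4 make up a ring at the transition state.

What would one guess with the structures alone? The forecaster pictured the oxygen, with its hydrogen only partly removed, pushing out the bond between C6 and C5. It reasoned that this cleavage should therefore be the most advanced change in the ring. The forecaster judged the amide carbon to be a poor acceptor for the hydrogen, and it thought that this carbon would become a reasonable one only once its bond to C3 had weakened substantially. The new bond to hydrogen was thus expected to be stretched still at the saddle point. On the barrier, the forecaster argued that three single bonds break at once and that a strong bond to oxygen would be traded for a weak one to carbon. It expected a climb above that of an ordinary retro-ene step.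

How long are the four bonds at the saddle point? The calculation gives lengths of 1.24 Å for C7-H4 and 1.40 Å for O4-H4 and 1.84 Å for C6-C5 and 2.33 Å for C7-C3 at the transition state. For scale, the reactant has C6-C5 measuring 1.53 Å in the reactant as the data set optimised it and C7-C3 measuring 1.54 Å. On the new bond to hydrogen: the blind forecast of 1.45 Å for C7-H4 at the transition state came out 0.21 Å too long. On the carbon-carbon bond at the hydroxyl end: the forecast of 2.15 Å for C6-C5 came out 0.31 Å too long.

Lengths of unlike bonds are awkward to set against each other, and a common measure is needed. For that, bond orders are Wiberg bond orders in the IAO basis and charges are IAO charges, at B3LYP-D3(BJ)/def2-SVP on the data set's geometries. On how much of its change each bond has made: C7-H4 has made 65% of its change in bond order at the transition state, and O4-H4 has made 68% of its change in bond order. For the two carbon-carbon bonds: C6-C5 has made 40% of its change in bond order, and C7-C3 has made 76% of its change in bond order. On the pair that was singled out: the blind forecast that C6-C5 would be further along than C7-H4 at the transition state does not hold: C7-H4 is further along than C6-C5 at the transition state. Within the carbon skeleton, C7-C3 is further along than C6-C5 at the transition state. Where does the saddle point stand between the two sides? By the calculation, the four forming and breaking bonds have made 62% of their change in bond order on average at the transition state, and this is a late transition state.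

Only now the question of height. Here energies are given in electronic energy at B97-D3/def2-mSVP in the gas phase, unless something else is named, and a barrier is counted from the reactant as the data set optimised it. The energies at B97-D3/def2-mSVP are those of the data set of Grambow, Pattanaik and Green; the set checked that the motion of the imaginary mode fits the bonds that change and reports no path followed down from the saddle point; bond orders, charges and any energy named at B3LYP-D3(BJ)/def2-SVP are ours, on the data set's geometries. The calculation gives a barrier of 73.4 kcal/mol in electronic energy at B97-D3/def2-mSVP in the gas phase (above the reactant as the data set optimised it). On that number: the blind forecast of 62.0 kcal/mol for the barrier in electronic energy at B97-D3/def2-mSVP in the gas phase (above the reactant as the data set optimised it) came out 11.4 kcal/mol too low. How do the two sides compare? The calculation gives a reaction energy of 32.4 kcal/mol in electronic energy at B97-D3/def2-mSVP in the gas phase (between the two sides as the data set optimised them). For the way back, the calculation gives a 41.0 kcal/mol reverse barrier in electronic energy at B97-D3/def2-mSVP in the gas phase (above the products as the data set optimised them together, as one complex). A second calculation, at the more reliable ωB97M-V/def2-TZVP//B3LYP-D3(BJ)/def2-SVP, gives this step a forward barrier of 98.4 kcal/mol and a reaction energy of +45.1 kcal/mol.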